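A: In `C[Si](C)(C)[C:6]([CH2:8][C@H:7](F)[CH:4]=[CH2:1])=[CH2:5]`, fluorine sits on C7 and the trimethylsilyl group sits on C6.

B: What lies between and around them?

A: C8 is a methylene that joins C6 to C7. C6 also carries a double bond to the methylene end C5, and C7 carries a vinyl group made of C4 and C1.

B: That gives a chain of six carbons, C5, C6, C8, C7, C4 and C1, with a double bond at each end. What can happen to it?

A: The step as drawn is `C[Si](C)(C)[C:6]([CH2:8][C@H:7](F)[CH:4]=[CH2:1])=[CH2:5]>>C[Si](C)(C)[C:6](=[CH2:8])[CH2:5][CH2:1]/[CH:4]=[CH:7]\F`. C1-C5 forms and C7-C8 breaks. C4-C7 rises to a double bond, and C8-C6 rises to a double bond. C1-C4 drops to a single bond, and C6-C5 drops to a single bond.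

B: Where do the two substituents end up?

A: The silyl group stays on C6, now an alkene carbon with a methylene end at C8. The fluorine stays on C7, and the new alkene comes as Z in `C=C(CC/C=C\F)[Si](C)(C)C` and as E in `C=C(CC/C=C/F)[Si](C)(C)C`.

B: If the bonds are the same every time, what tells the paths apart?

A: Their names. The reacting atoms form a ring of six atoms at the transition state, and there are four paths: boat Z-alkene, chair E-alkene, chair Z-alkene and boat E-alkene. Chair and boat say how those six atoms lie at the saddle point, roughly as in the chair or the boat form of cyclohexane. The chair Z-alkene and boat E-alkene paths are drawn from `[CH2:1]=[CH:4][C@H:7](F)[CH2:8][C:6](=[CH2:5])[Si](C)(C)C`, the mirror image at C7 of the structure above, but that choice is arbitrary, as either enantiomer can take any of the paths.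

B: What would one guess from the structures alone?

A: The forecaster reasoned that every boat would eclipse the forming and breaking bonds. It thought that a boat would push the silyl group toward other substituents and that a chair would avoid this. It expected that both chair paths would lie below both boat paths. It thought that the fluorine on C7 would prefer a pseudoequatorial site and that this site would give the E-alkene. The forecaster expected that the sequence would run chair E-alkene, chair Z-alkene, boat E-alkene, boat Z-alkene.

B: Unless the sentence names something else, read every energy as electronic energy at ωB97M-V/def2-TZVP on geometries from B3LYP-D3(BJ)/def2-SVP in the gas phase and every barrier as measured from the reactant at its lowest located minimum. On the four barriers, the blind forecast that the barriers would rise in the order the chair E-alkene path, the chair Z-alkene path, the boat E-alkene path and the boat Z-alkene path does not hold: in rising order of the barrier in electronic energy above the reactant at its lowest located minimum at ωB97M-V/def2-TZVP//B3LYP-D3(BJ)/def2-SVP in the gas phase: the chair Z-alkene path, 37.1 kcal/mol; the chair E-alkene path, 39.2 kcal/mol; the boat Z-alkene path, 48.2 kcal/mol, and the boat E-alkene path, 48.8 kcal/mol, about the same.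

A: Which of the two chair paths does the calculation favour?

B: In the calculation, the chair Z-alkene path is favoured over the chair E-alkene path, of the paths computed. By its numbers, the barrier in electronic energy above the reactant at its lowest located minimum at ωB97M-V/def2-TZVP//B3LYP-D3(BJ)/def2-SVP in the gas phase of the chair E-alkene path lies 2.1 kcal/mol above that of the chair Z-alkene path.

A: And the boat Z-alkene path, set beside the chair Z-alkene path?

B: The barrier in electronic energy above the reactant at its lowest located minimum at ωB97M-V/def2-TZVP//B3LYP-D3(BJ)/def2-SVP in the gas phase of the boat Z-alkene path lies 11.1 kcal/mol above that of the chair Z-alkene path.

A: The boat E-alkene path?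

B: The barrier in electronic energy above the reactant at its lowest located minimum at ωB97M-V/def2-TZVP//B3LYP-D3(BJ)/def2-SVP in the gas phase of the boat E-alkene path lies 11.7 kcal/mol above that of the chair Z-alkene path.

A: Do the products differ as well?

B: From the calculation, in rising order of the reaction energy in electronic energy between the reactant and the product, each at its lowest located minimum at ωB97M-V/def2-TZVP//B3LYP-D3(BJ)/def2-SVP in the gas phase: the boat Z-alkene path, 1.2 kcal/mol, and the chair Z-alkene path, 1.3 kcal/mol, and the boat E-alkene path, 1.8 kcal/mol, and the chair E-alkene path, 1.8 kcal/mol, about the same. The small gap in reaction energy between the Z-alkene paths, which give the same product, can only come from the conformers computed.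

A: Now the saddle points themselves. What do we mean by the terms we need there?

B: Here by bond order is meant the Wiberg bond order in the IAO basis, by charge the IAO charge, at B3LYP-D3(BJ)/def2-SVP. The calculation has the transition state is central in all four paths.

A: What does C7 carry, the carbon with the fluorine?

B: On C7 the optimised structures have 0.16 e on C7 at the transition state of the boat Z-alkene path and 0.18 e on C7 at the transition state of the chair E-alkene path. Beside these stand 0.16 e on C7 at the transition state of the chair Z-alkene path and 0.16 e on C7 at the transition state of the boat E-alkene path.

A: How far has the new bond come?

B: For C1-C5, in rising order of the share of its change in bond order that C1-C5 has made at the transition state: the boat Z-alkene path, 38%, and the boat E-alkene path, 41%, about the same; the chair E-alkene path, 50%, and the chair Z-alkene path, 52%, about the same.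

A: Does that share go along with the barrier here?

B: Among the four paths, in every pair that differs in both, the lower barrier in electronic energy above the reactant at its lowest located minimum at ωB97M-V/def2-TZVP//B3LYP-D3(BJ)/def2-SVP in the gas phase goes with the larger share of its change in bond order that C1-C5 has made at the transition state; in one further pair the barrier differs though that share does not.

A: Now C7-C8, the bond that breaks.

B: Here, in rising order of the share of its change in bond order that C7-C8 has made at the transition state: the chair Z-alkene path, 49%, and the chair E-alkene path, 50%, about the same; the boat Z-alkene path, 59%, and the boat E-alkene path, 61%, about the same.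

A: Does this share go along with the barrier too?

B: Among the four paths, in every pair that differs in both, the lower barrier in electronic energy above the reactant at its lowest located minimum at ωB97M-V/def2-TZVP//B3LYP-D3(BJ)/def2-SVP in the gas phase goes with the smaller share of its change in bond order that C7-C8 has made at the transition state; in one further pair the barrier differs though that share does not.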